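Four rival paths start from the same two molecules, `CC(=O)/[CH:5]=[N+:3](\C)[CH2-:8]` and `C/[CH:4]=[CH:9]\OC(F)(F)F`. The molecule with nitrogen has the acetyl group on C5, a methyl group on N3 and a methylene end at C8, with a formal positive charge on N3 and a formal negative charge on C8. In the other molecule, C4 carries a methyl group, C9 carries a trifluoromethoxy group, and a double bond joins the two. Two new carbon-carbon bonds form on every path, and C4-C9 and N3-C5 each drop to a single bond. The fork lies in the pairing of the atoms and in the name of the approach. Path 1 and path 2 form C5-C4 and C8-C9, as drawn in `CC(=O)/[CH:5]=[N+:3](\C)[CH2-:8].C/[CH:4]=[CH:9]\OC(F)(F)F>>CC(=O)[C@H:5]1[N:3](C)[CH2:8][C@@H:9](OC(F)(F)F)[C@H:4]1C`. Path 3 and path 4 form C5-C9 and C8-C4, as drawn in `CC(=O)/[CH:5]=[N+:3](\C)[CH2-:8].C/[CH:4]=[CH:9]\OC(F)(F)F>>CC(=O)[C@H:5]1[N:3](C)[CH2:8][C@@H:4](C)[C@H:9]1OC(F)(F)F`. Within each pairing the bonds are alike and the name differs: path 1 and path 3 are endo, path 2 and path 4 are exo, with methyl as the reference group on the alkene. In all four transition states, the acetyl carbonyl group is s-cis to the reacting N3-C5 double bond. The products are `CC(=O)[C@@H]1[C@H](C)[C@H](OC(F)(F)F)CN1C` from path 1, `CC(=O)[C@H]1[C@H](C)[C@H](OC(F)(F)F)CN1C` from path 2, `CC(=O)[C@@H]1[C@H](OC(F)(F)F)[C@H](C)CN1C` from path 3 and `CC(=O)[C@H]1[C@H](OC(F)(F)F)[C@H](C)CN1C` from path 4. Each of these products holds a five-membered ring with one nitrogen in it.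

Which pairing carries the smaller barrier, and does endo or exo matter? How far have the new bonds come at each transition state, and how high is each barrier?

The new bonds are traced through their computed bond orders, and charges are IAO charges and bond orders are Wiberg bond orders in the IAO basis, at B3LYP-D3(BJ)/def2-SVP. Start with the endo approach that pairs C5 with C4: C5-C4 stands at 25% of its change in bond order at the transition state of path 1, and C8-C9 stands at 35% of its change in bond order. As the convention for energies, unless something else is named, barriers are counted from the separated molecules and given in electronic energy, in the gas phase, at ωB97M-V/def2-TZVP//B3LYP-D3(BJ)/def2-SVP. This saddle point then shows a 6.1 kcal/mol barrier in electronic energy above the separated molecules at ωB97M-V/def2-TZVP//B3LYP-D3(BJ)/def2-SVP in the gas phase on path 1. The exo approach forms the same two bonds: C5-C4 stands at 27% of its change in bond order at the transition state of path 2, and C8-C9 stands at 36% of its change in bond order. Its saddle point shows a 5.5 kcal/mol barrier in electronic energy above the separated molecules at ωB97M-V/def2-TZVP//B3LYP-D3(BJ)/def2-SVP in the gas phase on path 2. The opposite pairing joins C5 to C9, and its endo approach has these values: C5-C9 stands at 27% of its change in bond order at the transition state of path 3, and C8-C4 stands at 34% of its change in bond order. That structure comes with a 6.6 kcal/mol barrier in electronic energy above the separated molecules at ωB97M-V/def2-TZVP//B3LYP-D3(BJ)/def2-SVP in the gas phase on path 3. Its exo counterpart has these: C5-C9 stands at 25% of its change in bond order at the transition state of path 4, and C8-C4 stands at 34% of its change in bond order. That saddle point comes with a 5.0 kcal/mol barrier in electronic energy above the separated molecules at ωB97M-V/def2-TZVP//B3LYP-D3(BJ)/def2-SVP in the gas phase on path 4. As for the place of these saddle points along the way, the transition state is early in all four paths.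

Now the barriers side by side, beginning with the two exo paths: the barrier in electronic energy above the separated molecules at ωB97M-V/def2-TZVP//B3LYP-D3(BJ)/def2-SVP in the gas phase of path 2 and that of path 4 lie 0.5 kcal/mol apart, which counts as about the same. For this pair, path 4 and path 2 lie too close to name a winner. Across the two pairings, the barrier in electronic energy above the separated molecules at ωB97M-V/def2-TZVP//B3LYP-D3(BJ)/def2-SVP in the gas phase on path 1, 6.1 kcal/mol, is higher than that on path 4, 5.0 kcal/mol. The two endo paths stand side by side as well: the barrier in electronic energy above the separated molecules at ωB97M-V/def2-TZVP//B3LYP-D3(BJ)/def2-SVP in the gas phase on path 3, 6.6 kcal/mol, and that on path 1, 6.1 kcal/mol, are about the same. All four together span a range of 1.6 kcal/mol between the lowest and the highest value of the barrier in electronic energy above the separated molecules at ωB97M-V/def2-TZVP//B3LYP-D3(BJ)/def2-SVP in the gas phase in the series.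

Where does the charge sit on the alkene carbons at each transition state? The endo structure that pairs C5 with C4 has C9 with a charge of 0.00 e at the transition state of path 1 beside C4 with a charge of -0.16 e. Its exo counterpart has C9 with a charge of 0.00 e at the transition state of path 2 beside C4 with a charge of -0.16 e. The endo structure of the opposite pairing has C9 with a charge of -0.01 e at the transition state of path 3 beside C4 with a charge of -0.17 e, and its exo counterpart has C9 with a charge of -0.01 e at the transition state of path 4 beside C4 with a charge of -0.16 e. And the methylene end? The two endo structures have C8 with a charge of -0.19 e at the transition state of path 1 and C8 with a charge of -0.21 e at the transition state of path 3. The two exo structures have C8 with a charge of -0.21 e at the transition state of path 2 and C8 with a charge of -0.22 e at the transition state of path 4.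

Now the products. In rising order of the reaction energy in electronic energy between the separate, relaxed molecules of the two sides at ωB97M-V/def2-TZVP//B3LYP-D3(BJ)/def2-SVP in the gas phase: path 4, -61.5 kcal/mol, and path 1, -61.3 kcal/mol, and path 2, -61.3 kcal/mol, about the same; path 3, -59.9 kcal/mol. A further set of barriers belongs to the same four saddle points. The two endo paths show a 2.3 kcal/mol barrier in electronic energy above the separated molecules at B3LYP-D3(BJ)/def2-SVP in the gas phase on path 1 and a 2.4 kcal/mol barrier in electronic energy above the separated molecules at B3LYP-D3(BJ)/def2-SVP in the gas phase on path 3. The two exo paths show a 1.2 kcal/mol barrier in electronic energy above the separated molecules at B3LYP-D3(BJ)/def2-SVP in the gas phase on path 2 and a 0.6 kcal/mol barrier in electronic energy above the separated molecules at B3LYP-D3(BJ)/def2-SVP in the gas phase on path 4.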